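Which bonds have to be made and broken in `FC(F)(F)[C:4]#[N+:6][S-:5].C1C[C:2](=[O:3])CCO1>>FC(F)(F)[C:4]1=[N:6][S:5][C:2]2(CCOCC2)[O:3]1`, and what does the barrier of this step come to?

Two bonds have to be made, C4-O3 and S5-C2, and two multiple bonds, C4-N6 and O3-C2, each have to give up one of their bonds. The step drawn here, read from left to right, is a 1,3-dipolar cycloaddition of a nitrile sulfide to a carbonyl group.

Start with the nitrile sulfide, a chain of three atoms: C4, N6 and S5. C4 carries the trifluoromethyl group and is drawn with a triple bond to N6. N6 bears a formal positive charge. S5 stands at the end of the chain, bears a formal negative charge and has no other substituent. The two ends of the chain are therefore C4 and S5, and these are the atoms that take up the new bonds.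

The other molecule is a ketone built on a six-membered ring of five carbons and one oxygen. C2 is the ring carbon that carries O3 through a double bond, and a methylene group stands on either side of it. The ring oxygen lies opposite C2, and neither it nor the four methylene groups change any bond in this step.

As drawn, O3 joins C4, and C2 joins S5. The product holds a new five-membered ring of C4, N6, S5, C2 and O3, and the formal charges are gone. C4-N6 is drawn there as a double bond, and O3-C2 drops to a single bond. C2 is now a spiro atom, shared by the new ring and the six-membered ring, and bears both S5 and O3. C4 keeps its trifluoromethyl group and now bears O3.

Electronic energies in the gas phase, barriers from the separated molecules; both levels on geometries from B3LYP-D3(BJ)/def2-SVP. 11.2 kcal/mol at B3LYP/def2-SVP, 3.8 kcal/mol at B3LYP-D3(BJ)/def2-SVP: this step's barrier moves by -7.4 kcal/mol between the two. That move has a median of -7.5 kcal/mol in its class (42 steps computed alike) and runs from -8.9 kcal/mol to -5.9 kcal/mol in eight of ten: this step lies inside that span. For a next step of this class computed alike: add the class's median to the barrier at B3LYP/def2-SVP and allow for 1.6 kcal/mol: in eight of ten or more of these steps the sum lay that near the barrier at B3LYP-D3(BJ)/def2-SVP. On this step itself 11.2 kcal/mol with the median added gives 3.7 kcal/mol, 0.1 kcal/mol from the 3.8 kcal/mol at B3LYP-D3(BJ)/def2-SVP: within that allowance; with nothing added the two barriers lie 7.4 kcal/mol apart; this step is one of the 42 steps counted.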